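The groups at the reacting atoms can be read off the reaction as drawn, `C[C:1]1=[C:3](c2c(F)c(F)c(F)c(F)c2F)[CH2:8][C:6](=O)[O:9][CH2:2]1>>C[C:1]([C:3](c1c(F)c(F)c(F)c(F)c1F)=[CH2:8])=[CH2:2].O=[C:6]=[O:9]`. As drawn, from left to right, this step is a retro-hetero-Diels-Alder loss of carbon dioxide from a 3,6-dihydro-2-pyranone to a diene. The reactant `C[C:1]1=[C:3](c2c(F)c(F)c(F)c(F)c2F)[CH2:8][C:6](=O)[O:9][CH2:2]1` is a six-membered ring of five carbons and one oxygen, O9. C1 carries a methyl group and C3 a pentafluorophenyl group, and these two ring carbons share the one carbon-carbon double bond of the ring. C8 is a methylene carbon between C3 and the carbonyl carbon C6. C6 bears an exocyclic carbonyl oxygen and is bonded to the ring oxygen O9, and these atoms form the ester group of the ring. On its other side O9 is joined to C2, another methylene carbon, and C2 is attached to C1. The two bonds that break are C8-C6 and C2-O9, each a single bond from a methylene carbon into the ester group. The ring opens at these two places and splits into two molecules. C6 leaves with its two oxygens as carbon dioxide, `O=[C:6]=[O:9]`, in which O9-C6 rises to a double bond. The four carbons C2, C1, C3 and C8 make up the diene `[CH2:2]=[C:1](C)[C:3](=[CH2:8])c1c(F)c(F)c(F)c(F)c1F`: C8-C3 and C1-C2 each rise to a double bond, and C3-C1 drops to a single bond. C2 and C8 are now methylene ends, and the methyl-bearing C1 and the aryl-bearing C3 are the two inner carbons of the diene. B3LYP-D3(BJ)/def2-SVP, gas phase, for energies, geometries and harmonic frequencies alike; in this class one molecule passes through the saddle point, and both barriers count from the reactant at its lowest located minimum. At absolute zero the vibrations still hold energy, the zero-point energy; its change up to the saddle point corrects the electronic barrier. In electronic energy the barrier is 42.8 kcal/mol, with zero-point energy 40.3 kcal/mol: this step's correction comes to -2.5 kcal/mol. Among 491 steps of this class the correction runs from -2.8 kcal/mol to -2.1 kcal/mol in four cases of five, with -2.5 kcal/mol as its median; the step told here lies inside that range. On a further step of the class take 2.5 kcal/mol off the electronic barrier and keep a margin of 0.4 kcal/mol: that held in at least four of five counted steps. Applied here the rule yields 40.3 kcal/mol, the calculation 40.3 kcal/mol; that leaves 0.0 kcal/mol, which is inside the margin.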